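The bonds to be made and broken are read from the drawn step, `CO[C:6](=[CH2:2])[CH-:9][N+:5]#[C:4]C>>CO[C:6]1=[CH:9][N:5]=[C:4](C)[CH2:2]1`. C4-C2 forms, and no bond is drawn as broken. On the left, C6-C2 is a double bond, C9-C6 a single bond and C4-N5 a triple bond, with a negative charge on C9 and a positive charge on N5. On the right, C6-C2 drops to a single bond, C9-C6 rises to a double bond and C4-N5 is drawn as a double bond, and the formal charges are gone. C2 is the methylene end of the chain, C4 carries a methyl group and C6 a methoxy group. The atoms C4, N5, C9, C6 and C2 make up the five-membered ring of the product.

The step drawn here, read from left to right, is a 1,5-electrocyclisation of a C-vinyl nitrile ylide.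

The saddle point and the minima on both sides were optimised at B3LYP-D3(BJ)/def2-SVP, and every other level is a single point on those geometries. How high is the barrier to closing C4-C2, and how far does that number differ from one level to the next? How much energy separates the open chain from the ring?

What follows is electronic energy at B3LYP-D3(BJ)/def2-SVP in the gas phase wherever nothing else is named, with each barrier counted from the reactant at its lowest located minimum. The climb to the saddle point comes to a 15.7 kcal/mol barrier in electronic energy above the reactant at its lowest located minimum at B3LYP-D3(BJ)/def2-SVP in the gas phase. The first single point yields a 15.8 kcal/mol barrier in electronic energy above the reactant at its lowest located minimum at B3LYP/6-31G(d)//B3LYP-D3(BJ)/def2-SVP in the gas phase. The second yields a 14.3 kcal/mol barrier in electronic energy above the reactant at its lowest located minimum at B3LYP-D3(BJ)/6-31G(d)//B3LYP-D3(BJ)/def2-SVP in the gas phase. The series continues with a 15.5 kcal/mol barrier in electronic energy above the reactant at its lowest located minimum at ωB97X-D/def2-SVP//B3LYP-D3(BJ)/def2-SVP in the gas phase. It closes with a 14.7 kcal/mol barrier in electronic energy above the reactant at its lowest located minimum at ωB97X-D/6-311+G(d,p)//B3LYP-D3(BJ)/def2-SVP in the gas phase.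

Now the far side of the saddle point, the closed ring against the open chain. The geometry's own level assigns the ring closure a reaction energy of -39.8 kcal/mol in electronic energy between the separate, relaxed molecules of the two sides at B3LYP-D3(BJ)/def2-SVP in the gas phase. In the same order of levels, the first single point gives a reaction energy of -41.4 kcal/mol in electronic energy between the separate, relaxed molecules of the two sides at B3LYP/6-31G(d)//B3LYP-D3(BJ)/def2-SVP in the gas phase. The second gives a reaction energy of -42.6 kcal/mol in electronic energy between the separate, relaxed molecules of the two sides at B3LYP-D3(BJ)/6-31G(d)//B3LYP-D3(BJ)/def2-SVP in the gas phase. The third gives a reaction energy of -47.6 kcal/mol in electronic energy between the separate, relaxed molecules of the two sides at ωB97X-D/def2-SVP//B3LYP-D3(BJ)/def2-SVP in the gas phase. The fourth gives a reaction energy of -47.3 kcal/mol in electronic energy between the separate, relaxed molecules of the two sides at ωB97X-D/6-311+G(d,p)//B3LYP-D3(BJ)/def2-SVP in the gas phase.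

How far does each barrier stand from the value at the geometry's own level? Three of these values can be set against it, again in the same order. For the first of these, in electronic energy in the gas phase, the change from B3LYP-D3(BJ)/def2-SVP to B3LYP/6-31G(d)//B3LYP-D3(BJ)/def2-SVP moves the barrier, counted from the reactant at its lowest located minimum, by 0.1 kcal/mol, which counts as about the same. For the second, in electronic energy in the gas phase, the change from B3LYP-D3(BJ)/def2-SVP to B3LYP-D3(BJ)/6-31G(d)//B3LYP-D3(BJ)/def2-SVP lowers the barrier, counted from the reactant at its lowest located minimum, by 1.4 kcal/mol. For the third, in electronic energy in the gas phase, the change from B3LYP-D3(BJ)/def2-SVP to ωB97X-D/def2-SVP//B3LYP-D3(BJ)/def2-SVP moves the barrier, counted from the reactant at its lowest located minimum, by 0.2 kcal/mol, which counts as about the same.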